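What can be read off the drawing before any energy is asked for? In `[H]/N=[C:5](/C(N)=[N:8]/N)[CH2:9]O` the carbon C5 carries an imine nitrogen with its hydrogen, the methylene carbon C9, and a neighbouring carbon that bears an amino group. C9 holds a hydroxyl group. That neighbouring carbon is doubly bonded to N8, and N8 in turn carries an amino group of its own. In `N=[C:5]=C(N)[N:8](N)[CH2:9]O` the hydroxymethyl group stands on N8. The bond C9-C5 breaks and the bond C9-N8 forms, so the hydroxymethyl group passes from carbon to nitrogen across the carbon that lies between them. C5, left with two neighbours, is drawn in the product with a double bond on either side, and the double bond between the middle carbon and N8 drops to a single bond.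

What has to be fixed before a barrier means anything? The level, the medium, the kind of energy and the starting point of the count. The convention is this: barriers are counted from the minimum at the reactant end of the path; unless something else is named they are given in electronic energy, in the gas phase, at B3LYP-D3(BJ)/def2-SVP. The saddle point and the minima on both sides were optimised at that level; each other level is a single point on those geometries.

How far does the barrier of this one step depend on the level named beside it? Which way does each change of level take it, and by how much?

To begin with the nearest name, set against B3LYP-D3(BJ)/def2-SVP, B3LYP/def2-SVP//B3LYP-D3(BJ)/def2-SVP moves the barrier, counted from the minimum at the reactant end of the path, by 0.2 kcal/mol, which counts as about the same, both in electronic energy in the gas phase. Next in line, set against B3LYP-D3(BJ)/def2-SVP, M06-2X/def2-TZVP//B3LYP-D3(BJ)/def2-SVP raises the barrier, counted from the minimum at the reactant end of the path, by 7.0 kcal/mol, both in electronic energy in the gas phase. For the remaining level, set against B3LYP-D3(BJ)/def2-SVP, ωB97M-V/def2-TZVP//B3LYP-D3(BJ)/def2-SVP raises the barrier, counted from the minimum at the reactant end of the path, by 5.8 kcal/mol, both in electronic energy in the gas phase.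

With the shifts told, how high is the barrier itself under each name? For the migration of the hydroxymethyl group, on the geometries optimised at B3LYP-D3(BJ)/def2-SVP, the saddle point's and those of the minima on both sides, the barrier in electronic energy above the minimum at the reactant end of the path in the gas phase comes to 84.0 kcal/mol at B3LYP-D3(BJ)/def2-SVP, 84.2 kcal/mol at B3LYP/def2-SVP, 91.0 kcal/mol at M06-2X/def2-TZVP and 89.8 kcal/mol at ωB97M-V/def2-TZVP.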